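What could the forecaster see? It had the drawing, `O=[C:5]=[CH:1]F.CC(C(C)C)=[C:2]=[O:3]>>C/C(C(C)C)=[C:2]1/[C@H:1](F)[C:5](=O)[O:3]1`, and the list of bonds that change. It could see no number of the calculation. The step drawn here, read from left to right, is a [2+2] cycloaddition of two ketenes to a 4-alkylidene beta-lactone (the diketene type). Partner A is `O=[C:5]=[CH:1]F`, which bears C1 and C5, and partner B is `CC(=[C:2]=[O:3])C(C)C`, which bears C2 and O3. The drawing settles the connectivity: C1-C2 and C5-O3 form, and the product carries a four-membered ring of C1, C2, O3 and C5. In that ring C1-C5 and C2-O3 are single bonds, while C2 keeps a double bond to the carbon bearing the methyl and isopropyl groups.

The drawing leaves the rest to inference. The forecaster reasoned that C1 would act as the nucleophilic end and that C2 would be the electrophilic site. It expected C1-C2 to be well on its way at the transition state. It expected O3 to attack C5 at a clearly greater distance, with C5-O3 still long. The forecaster reasoned that a twisted approach would cost energy in lost cumulene conjugation and in building the ring. It expected the polarity of the two partners to help. It thought the alkyl groups on the carbon next to C2 would dull that electrophile, and it thought the fluorine on C1 would mute the nucleophile a little. It guessed its barrier from this balance. The forecaster pictured one bond partly formed and the other hardly begun. It concluded that the transition state would be central.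

Each of these claims needs its own test, and the saddle point comes before everything else. The optimised structure has a single imaginary frequency of 388i cm-1. The path has a single stage.

How long is C1-C2 at that point? The calculation has a C1-C2 distance of 2.07 Å at the transition state. The forecast of 2.05 Å for C1-C2 was 0.02 Å too short, which counts as a hit.

And C5-O3? The same structure has a C5-O3 distance of 2.14 Å. The forecast of 2.35 Å for C5-O3 was 0.21 Å too long. A scale for these lengths comes with a C1-C2 distance of 1.51 Å at the product end of the path and a C5-O3 distance of 1.38 Å.

Distances say where the atoms are, and the bonding itself still has to be asked about. The charges are IAO charges and the bond orders are of Wiberg's kind, in the IAO basis, at B3LYP-D3(BJ)/def2-SVP. The two new contacts carry a bond order of 0.34 for C1-C2 at the transition state and a bond order of 0.20 for C5-O3. The two bonds already present carry a bond order of 1.33 for C1-C5 and a bond order of 1.56 for C2-O3. C1-C2 has covered 35% of the way to its product bond order, and C5-O3 has covered 20% of the way to its product bond order. The two forming bonds have made 27% of their change in bond order on average. The blind forecast that the transition state would be central does not hold: this is an early transition state. As for the sequence, along the path C1-C2 changes before C5-O3. The mode that crosses the saddle point has its own division: C1-C2 makes up 58% of the stretching of the two forming bonds in the imaginary mode, and C5-O3 makes up 42% of the stretching of the two forming bonds in the imaginary mode.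

Which way does charge move between the partners? Partner A has given up 0.18 e of charge at the transition state, and partner B has taken up 0.18 e of charge at the transition state. And the frontier orbitals? The gap from the HOMO of partner A to the LUMO of partner B at B3LYP-D3(BJ)/def2-SVP, 5.8 eV, is larger than the gap from the HOMO of partner B to the LUMO of partner A at B3LYP-D3(BJ)/def2-SVP, 3.6 eV.

That leaves the energy, and a sceptic wants its convention fixed beforehand: energies are given in electronic energy at ωB97M-V/def2-TZVP//B3LYP-D3(BJ)/def2-SVP in the gas phase, unless something else is named, and a barrier is counted from the complex of the two partners. Where does the path end? It closes with a reaction energy of -40.5 kcal/mol in electronic energy between the minima at the two ends of the path at ωB97M-V/def2-TZVP//B3LYP-D3(BJ)/def2-SVP in the gas phase.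

What does it cost to bring the partners into their shapes at the saddle point? The electronic distortion energy of partner A at B3LYP-D3(BJ)/def2-SVP in the gas phase, 10.6 kcal/mol, is smaller than that of partner B, 12.9 kcal/mol. Against this stands an electronic interaction energy of -11.2 kcal/mol between the two distorted partners at the transition state at B3LYP-D3(BJ)/def2-SVP in the gas phase. Counted from the separated molecules, the calculation has a barrier of 12.4 kcal/mol in electronic energy above the separated molecules at B3LYP-D3(BJ)/def2-SVP in the gas phase.

How high, finally, is the climb from the complex? The calculation arrives at a barrier of 17.9 kcal/mol in electronic energy above the complex of the two partners at ωB97M-V/def2-TZVP//B3LYP-D3(BJ)/def2-SVP in the gas phase. The blind forecast of 25.0 kcal/mol for the barrier in electronic energy above the complex of the two partners at ωB97M-V/def2-TZVP//B3LYP-D3(BJ)/def2-SVP in the gas phase was 7.1 kcal/mol too high.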